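Start with what sits on the reacting carbons. The diene `N#C[c:8]1[cH:2][cH:1]o[cH:6]1` is a five-membered ring with one oxygen, and both C1 and C6 are bonded to that oxygen. C8, next to C6, carries a cyano group, while C2 carries only hydrogen. The partner `[CH2:7]=[CH:4]C#N` is an alkene with a cyano group on C4 and a plain methylene end at C7. C1-C4 forms and C6-C7 forms, which gives `N#C[C:8]1=[CH:2][C@H:1]2O[C@@H:6]1[CH2:7][C@@H:4]2C#N`, a bicycle bridged by the oxygen. C2-C8 rises to a double bond, while C1-C2, C8-C6 and C4-C7 each drop to a single bond. The reacting atoms form a ring of six atoms at the transition state, and the approach is exo.

From the structures the forecaster expected a reluctant diene. It reasoned that the ring's special stabilisation would have to be given up on the way to the saddle point. The forecaster thought the cyano group on the alkene would help the addition, while the cyano group on the ring should drain the diene and push the barrier up somewhat. For the reaction energy, it reasoned that two new single bonds bought with two double bonds should pay back only slightly beyond the stabilisation given up.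

A word on conventions: unless something else is named, an energy here is an electronic energy at ωB97M-V/def2-TZVP on geometries from B3LYP-D3(BJ)/def2-SVP in the gas phase, and a barrier is counted from the separated molecules. For this saddle point the calculation finds a barrier in electronic energy above the separated molecules at ωB97M-V/def2-TZVP//B3LYP-D3(BJ)/def2-SVP in the gas phase that comes to 20.7 kcal/mol. Against that number, the blind forecast of 26.0 kcal/mol for the barrier in electronic energy above the separated molecules at ωB97M-V/def2-TZVP//B3LYP-D3(BJ)/def2-SVP in the gas phase came out 5.3 kcal/mol too high. The adduct comes out with a -13.6 kcal/mol reaction energy in electronic energy between the separate, relaxed molecules of the two sides at ωB97M-V/def2-TZVP//B3LYP-D3(BJ)/def2-SVP in the gas phase. The blind forecast of -8.0 kcal/mol for the reaction energy in electronic energy between the separate, relaxed molecules of the two sides at ωB97M-V/def2-TZVP//B3LYP-D3(BJ)/def2-SVP in the gas phase came out 5.6 kcal/mol too high.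

The starting point of the count is the next thing to vary. The two molecules form a complex on their way in, and taking that as zero gives a barrier in electronic energy above the complex of the two partners at ωB97M-V/def2-TZVP//B3LYP-D3(BJ)/def2-SVP in the gas phase that comes to 24.6 kcal/mol.

Then the method, on the same geometries: the barrier in electronic energy above the separated molecules in the gas phase, always with the saddle point and the minima on both sides as optimised at B3LYP-D3(BJ)/def2-SVP, comes to 15.9 kcal/mol at B3LYP-D3(BJ)/def2-SVP, 22.2 kcal/mol at B3LYP/6-31G(d), 18.2 kcal/mol at M06-2X/6-311+G(d,p) and 20.7 kcal/mol at ωB97M-V/def2-TZVP. Seen as shifts, in electronic energy in the gas phase, the change from B3LYP-D3(BJ)/def2-SVP to B3LYP/6-31G(d)//B3LYP-D3(BJ)/def2-SVP raises the barrier, counted from the separated molecules, by 6.3 kcal/mol. Likewise, in electronic energy in the gas phase, the change from B3LYP-D3(BJ)/def2-SVP to M06-2X/6-311+G(d,p)//B3LYP-D3(BJ)/def2-SVP raises the barrier, counted from the separated molecules, by 2.3 kcal/mol.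

The surroundings come at the end. For toluene, going from the gas phase to a conductor-like polarizable continuum model of toluene at B3LYP-D3(BJ)/def2-SVP, in electronic energy, moves the barrier, counted from the separated molecules, by 0.4 kcal/mol, which counts as about the same, and going from the gas phase to the SMD (solvation model based on density) continuum model of toluene at B3LYP-D3(BJ)/def2-SVP, in electronic energy, moves the barrier, counted from the separated molecules, by 0.8 kcal/mol, which counts as about the same. For acetonitrile, going from the gas phase to a conductor-like polarizable continuum model of acetonitrile at B3LYP-D3(BJ)/def2-SVP, in electronic energy, moves the barrier, counted from the separated molecules, by 0.7 kcal/mol, which counts as about the same. With the other model of that solvent, going from the gas phase to the SMD (solvation model based on density) continuum model of acetonitrile at B3LYP-D3(BJ)/def2-SVP, in electronic energy, lowers the barrier, counted from the separated molecules, by 2.0 kcal/mol.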